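I take the step as drawn: `c1(OC)c(OC)c(OC)cc(C(/C=C\Nc2[c:3]c(OC[CH:6]=[CH2:4])ccc2Cl)=O)c1>>c1c(OC)c(c(OC)cc1C(/C=C\Nc1[c:3]2c(OC[C@@H:6]2[CH2:4])ccc1Cl)=O)OC`. I begin with the surroundings of the reacting atoms. C3 is a ring carbon and carries the radical. One ring neighbour of C3 bears the allyloxy oxygen. The other ring neighbour bears the amine nitrogen, and the next ring carbon along bears chlorine. The nitrogen carries an alkene chain that ends in a ketone with a trimethoxyphenyl ring. From the oxygen I count a methylene group, then C6, which bears one hydrogen and is doubly bonded to C4, a terminal methylene group.

Now the bonds. C6-C3 forms. Nothing breaks. C4-C6 turns into a single bond. The product holds a new five-membered ring fused to the benzene ring, with the oxygen as a ring member. In the product the radical sits on C4, a methylene group attached to C6. Read left to right, the step is a five-membered ring closure by an aryl radical on an allyl group.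

How long is the forming bond at the transition state? Here I find C6-C3 of length 2.30 Å at the transition state. How much has the alkene bond stretched? I set a C4-C6 distance of 1.32 Å at the path's reactant end beside a C4-C6 length of 1.35 Å at the transition state. And in the closed ring? I write down a C6-C3 distance of 1.52 Å at the path's end and a C4-C6 distance of 1.49 Å at the product end.

Now I turn to the energies. For these, numbers mean gas-phase free energy (1 atm, 298 K, Grimme's treatment of low modes), counted from the starting minimum. Both energies and geometries were taken from OrbMol v2, which is a neural network potential. How high is the climb? The computation gives a barrier that comes to 4.1 kcal/mol. Where does the step end? I note a reaction energy of -30.1 kcal/mol from start to end of the path. The barrier belongs to a single starting conformer. The potential imitates ωB97M-V in def2-TZVPD.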